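`O=[C:1]=[CH:7]F.COC(=O)[CH:2]=[O:5]>>COC(=O)[C@@H:2]1[C@@H:7](F)[C:1](=O)[O:5]1`

`O=[C:1]=[CH:7]Cl.COC(=O)[CH:2]=[O:5]>>COC(=O)[C@@H:2]1[C@@H:7](Cl)[C:1](=O)[O:5]1`

Taken from left to right as drawn, each of the two reactions is a [2+2] cycloaddition of a ketene with a carbonyl compound to a beta-lactone.

The single change between the two reactions is one atom, the halogen: fluorine in the fluoro member, chlorine in the chloro member. On the left-hand side of each reaction stand two separate molecules, a ketene and a carbonyl compound. In the ketene, C1 is doubly bonded to its oxygen and to C7. In the carbonyl compound, the aldehyde carbon C2 is doubly bonded to O5 and joined to a methyl ester group. On the right-hand side of each reaction stands one molecule, a beta-lactone built on a four-membered ring. The ring runs from C1 through C7, C2 and O5 back to C1. Two bonds form in both members, C7-C2 and C1-O5, and neither has a counterpart on the left-hand side. C7-C1 drops to a single bond, and C2-O5 drops to a single bond. The halogen stands directly on C7, an atom whose bonds change, on both sides: on the left-hand side at the end of the ketene, bonded to C7 beside one hydrogen, and on the right-hand side on the ring carbon between C1 and C2.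

Neither the level nor the medium changes: each number is a reaction energy at B3LYP-D3(BJ)/def2-SVP in the gas phase; a difference of 1.0 kcal/mol or less is too close to call; above that, the lower reaction energy is the more negative or less positive one; the same structures, optimised at B3LYP-D3(BJ)/def2-SVP, are used for both kinds of energy, and the harmonic frequencies come from that level; for both members the reaction energy is taken between the separate, relaxed molecules of the two sides, right-hand side less left-hand side; zero-point correction means adding, for each molecule, the energy that its harmonic vibrations keep at absolute zero. The reaction energies in electronic energy are -46.6 kcal/mol (the fluoro member) and -39.8 kcal/mol (the chloro member), so that the fluoro member lies 6.8 kcal/mol lower. Taken in the zero-point-corrected energy, the reaction energy is -41.9 kcal/mol in the fluoro member's case and -35.3 kcal/mol in the chloro member's: the fluoro member is lower in reaction energy by 6.6 kcal/mol. On paper, the chloro member's reaction forwards and the fluoro member's backwards add up to an exchange, whose energy is the chloro member's reaction energy less the fluoro member's. The fluoro member's reaction energy shifts by +4.7 kcal/mol between electronic energy and the zero-point-corrected energy; the chloro member's shifts by +4.5 kcal/mol; the difference was +6.8 kcal/mol and becomes +6.6 kcal/mol: a change of 0.2 kcal/mol. From 357 reactions of this class 461 pairs were formed and counted: a pair's difference changes by a median of 0.2 kcal/mol, against 4.8 kcal/mol for a reaction energy alone, both as sizes; in eight pairs out of ten the change is 0.4 kcal/mol or less; a lower member can be named in electronic energy in 393 pairs: in the zero-point-corrected energy the same member is lower in 388, the other in none, and the call is too close in 5; the pairs counted for the class include this pair. For a pair of the class that was not counted, carry the difference in electronic energy over unchanged; eight times out of ten the difference in the zero-point-corrected energy lies within 0.4 kcal/mol of that; in 388 of the 393 ranked pairs the lower member stays the same; single reaction energies are shifted at least twice as much, 4.8 kcal/mol against 0.2 kcal/mol in the median; the counts compare one setting with the other and give no verdict on the harmonic treatment. In this pair the difference changes by 0.2 kcal/mol, within the rule's 0.4 kcal/mol; the fluoro member stays the lower member, in electronic energy and in the zero-point-corrected energy.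

How often such an estimate holds was counted on some computed cases of the class; for further cases it may hold less often.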